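In `COC(=O)[N-:7][N+:6](C)=[CH2:2]` a methoxycarbonyl group sits on N7, which bears the formal negative charge, and a methyl group sits on N6, which bears the formal positive charge and is double-bonded to the methylene end C2. The partner, `NC(=O)[CH:5]=[CH2:3]`, is acrylamide: a carbamoyl group sits on C5, which is double-bonded to the methylene end C3. The right-hand side is the single molecule `COC(=O)[N:7]1[N:6](C)[CH2:2][CH2:3][C@H:5]1C(N)=O`.

The step drawn here, read from left to right, is a 1,3-dipolar cycloaddition of an azomethine imine to an alkene.

The product holds a five-membered ring of three carbons and two adjacent nitrogens. Two new bonds appear on the product side: C2-C3 forms between the two methylene ends, and N7-C5 forms between the nitrogen with the methoxycarbonyl group and the carbon with the carbamoyl group. C2-N6 drops to a single bond, and C3-C5 drops to a single bond. Neither nitrogen carries a formal charge in the product. C5 is drawn there as a stereocentre with a defined configuration, its four substituents being N7, C3, the carbamoyl group and one hydrogen.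

The energies are electronic, in the gas phase; the two levels differ in how the energy is computed, not in the structures: the geometries are those of B3LYP-D3(BJ)/def2-SVP; reaction energies are differences between the separate, relaxed molecules of the two sides. For this step the calculation gives a reaction energy of -54.6 kcal/mol at M06-2X/def2-TZVP and of -57.5 kcal/mol at ωB97M-V/def2-TZVP: the reaction energy shifts by -2.9 kcal/mol. Over 238 counted steps of this class, shifts run from -3.4 kcal/mol to -2.3 kcal/mol in eight cases of ten, with a median of -2.9 kcal/mol; this step, one of those counted, lies inside that span. For a further step of this class, the reaction energy at ωB97M-V/def2-TZVP is estimated as the one at M06-2X/def2-TZVP less 2.9 kcal/mol, usually to within 0.6 kcal/mol, as far as that span reaches from the median; the margin tells how well the one level can stand in for the other in this class, not how accurate either is. Worked on this step, -54.6 kcal/mol less 2.9 kcal/mol makes -57.5 kcal/mol: the value at ωB97M-V/def2-TZVP, to the tenth.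

How often such an estimate holds was counted on some computed cases of the class; for further cases it may hold less often.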